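Which bonds change in this step, and what stands on each side of it?

Take the step as drawn: `C[C:3]1=[C:5](c2ccccc2)[C@H:9]2[O:6][C:4](=O)[C@:2]1(Cl)[CH:1]=[CH:11]2>>O=[C:4]=[O:6].C[c:3]1[c:2](Cl)[cH:1][cH:11][cH:9][c:5]1-c1ccccc1`. As drawn, from left to right, this step is a retro-Diels-Alder loss of carbon dioxide from the bicyclic adduct of a 2-pyrone and an alkyne.

Start with the groups at the reacting atoms. C2 carries a chlorine atom and is also bonded to C1, C3 and C4. C9 carries one hydrogen and is also bonded to C5, C11 and O6. Beside C2 stands C3, which bears a methyl group, and beside C9 stands C5, which bears a phenyl group. C1 and C11 carry one hydrogen each. C4 bears a carbonyl oxygen and is linked through O6 to C9.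

The reactant is a single bicyclic molecule with C2 and C9 as its bridgeheads. Three bridges of two atoms each join them: C3 and C5, drawn with a double bond between them; C1 and C11, also drawn with a double bond between them; and C4 and O6, the cyclic ester link.

The product side holds two molecules. C2-C4 breaks and C9-O6 breaks, and the drawing shows no new bond between atoms that were apart. One product is carbon dioxide, whose oxygens are O6 and the carbonyl oxygen of C4. O6-C4 rises to a double bond. The other product is a benzene ring whose atoms run C2, C1, C11, C9, C5, C3 and back to C2. C2 and C9 each go from four bonded neighbours to three. C3-C5 and C1-C11, drawn double in the reactant, are bonds of that benzene ring on the product side, and so are C2-C1, C2-C3, C11-C9 and C9-C5, drawn single in the reactant.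

Only the level of the energy changes: the geometries are those of B3LYP-D3(BJ)/def2-SVP; reaction energies are differences between the separate, relaxed molecules of the two sides; all energies are electronic energies in the gas phase. This step's reaction energy is -47.4 kcal/mol at B3LYP-D3(BJ)/def2-SVP and -44.2 kcal/mol at ωB97M-V/def2-TZVP: a shift of +3.2 kcal/mol. For this class (367 counted steps), the same change of level shifts the reaction energy by +3.6 kcal/mol in the median, by +3.0 kcal/mol to +4.4 kcal/mol in eight of ten; this step, one of those counted, lies inside that span. As to a further step of the class, the estimate of the reaction energy at ωB97M-V/def2-TZVP is the value at B3LYP-D3(BJ)/def2-SVP plus 3.6 kcal/mol, with a margin of 0.8 kcal/mol (how far the span above reaches from its median); what the margin covers is the shift's spread among the counted steps, not the error of either level. This step by the rule: -47.4 kcal/mol plus 3.6 kcal/mol comes to -43.8 kcal/mol; the value computed at ωB97M-V/def2-TZVP is -44.2 kcal/mol, a gap of 0.4 kcal/mol, inside the margin.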